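`C/[C:4](N)=[NH+:9]\[C-:6](C)C.O[CH3:3]`

Notes to self on the bonds made and broken at C3, C4, C6, H3 and N9: `C/[C:4](N)=[NH+:9]\[C-:6](C)C.O[CH3:3]>>C[CH:4](N)[NH:9][C:6](C)(C)[CH2:3]O`. In this step, as in every member of its class, a carbon-carbon bond forms, a carbon-hydrogen bond forms, a carbon-hydrogen bond breaks and a carbon-nitrogen double bond becomes a single bond; the members are steps that start from two molecules, all from a public data set and recomputed here. Of a structure only the changing bonds, and which of them have an atom in common, decide on membership; 10 non-hydrogen atoms is the largest member's size.

Start with the molecule on the left. Its chain runs C4, N9, C6. C4 bears a methyl group and an amino group and is doubly bonded to N9. N9 carries one hydrogen and a formal positive charge. C6, joined to N9 by a single bond, bears two methyl groups and a formal negative charge. The molecule is neutral overall, with its two charges on neighbouring atoms. The second molecule is methanol: C3 is its carbon, carrying the hydroxyl group and three hydrogens, one of them H3. C6-C3 forms, joining the methanol carbon to the chain. C3-H3 breaks and C4-H3 forms, which puts H3 on C4, at the other end of the chain from C6. The product is a single open-chain molecule with no formal charges: C4 now bears the former H3 and is singly bonded to N9, C6 has four non-hydrogen neighbours, and C3 is a methylene end with its hydroxyl group.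

In this class two molecules meet at the saddle point; its barriers here are measured from the separated molecules, at B3LYP-D3(BJ)/def2-SVP, gas phase, on that level's own geometries and harmonic frequencies. A barrier with zero-point energy is the electronic barrier plus the change in the energy that vibrations retain at absolute zero. This step has an electronic barrier of 23.6 kcal/mol; with zero-point energy it stands at 23.2 kcal/mol: a correction of -0.4 kcal/mol. 64 steps of the class are counted: their median correction is -0.9 kcal/mol, and four of five run from -1.6 kcal/mol to -0.2 kcal/mol; this step's correction lies inside that range. With only the electronic barrier of a further step in hand: take off 0.9 kcal/mol, keep 0.7 kcal/mol as margin; at least four of five counted steps lay inside. Here: 22.7 kcal/mol with the median correction, 23.2 kcal/mol by the calculation: 0.5 kcal/mol apart, inside the margin.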